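The two molecules come with their reacting atoms marked. In `C[C:6]#[N+:5][CH2-:7]` a methyl group sits on C6, a triple bond joins C6 to N5, and N5 carries the formal positive charge. Next to N5 stands C7, a methylene end with the formal negative charge. In `C[C:2](C)=[CH:9]C(=O)C(F)(F)F` a double bond joins C2 to C9. C2 bears two methyl groups and no hydrogen, and C9 bears one hydrogen and the trifluoroacetyl group. The carbonyl carbon of that group is bonded directly to C9, and the trifluoromethyl group stands on its other side.

Which atoms can be joined? C6 and C7 are the two ends of one molecule, C2 and C9 the two ends of the other, and two pairings exist. The pairing drawn in `C[C:6]#[N+:5][CH2-:7].C[C:2](C)=[CH:9]C(=O)C(F)(F)F>>C[C:6]1=[N:5][CH2:7][C:2](C)(C)[C@@H:9]1C(=O)C(F)(F)F` forms C6-C9 and C7-C2, and this is the trifluoroacetyl-bearing carbon at substituted carbon path. The pairing drawn in `C[C:6]#[N+:5][CH2-:7].C[C:2](C)=[CH:9]C(=O)C(F)(F)F>>C[C:6]1=[N:5][CH2:7][C@H:9](C(=O)C(F)(F)F)[C:2]1(C)C` forms C6-C2 and C7-C9, and this is the trifluoroacetyl-bearing carbon at unsubstituted carbon path. In both, C9-C2 drops to a single bond, C6-N5 drops to a double bond and a ring closes through C6, N5, C7, C2 and C9. In `C[C:6]1=[N:5][CH2:7][C:2](C)(C)[C@@H:9]1C(=O)C(F)(F)F` the ring atom C6 has C9 as its neighbour and C7 has C2. In `C[C:6]1=[N:5][CH2:7][C@H:9](C(=O)C(F)(F)F)[C:2]1(C)C` C6 has C2 as its neighbour and C7 has C9.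

Which pairing should suit the two molecules? From the structures the forecaster took C7 to be the nucleophilic end of its molecule and C6 the less nucleophilic one, which is probably mistaken: in a simple nitrile ylide the nitrile carbon, here C6, is usually the more nucleophilic end. The forecaster reasoned that the trifluoroacetyl group would make C2 the receptive carbon, as in a conjugate addition. It reasoned that C7 should join C2 and that C6 should join C9. The forecaster argued that the methyl group on C6 would collide with the two methyl groups on C2 in the other pairing, and that the small C7 would meet them with less trouble. The forecaster judged that the other pairing would be the poorer one for the orbitals and for the methyl groups alike. The forecaster expected that the trifluoroacetyl-bearing carbon at substituted carbon path would have the lower barrier, and it guessed a value for the gap to the other path.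

Here the level is ωB97M-V/def2-TZVP//B3LYP-D3(BJ)/def2-SVP in the gas phase, energies are told in electronic energy and a barrier is measured from the separated molecules, save where something else is named. On the order of the two barriers, the blind forecast that the trifluoroacetyl-bearing carbon at substituted carbon path would have the lower barrier does not hold: the barrier in electronic energy above the separated molecules at ωB97M-V/def2-TZVP//B3LYP-D3(BJ)/def2-SVP in the gas phase on the trifluoroacetyl-bearing carbon at unsubstituted carbon path, -1.8 kcal/mol, is lower than that on the trifluoroacetyl-bearing carbon at substituted carbon path, -0.6 kcal/mol. The blind forecast of 4.0 kcal/mol for the gap by which the trifluoroacetyl-bearing carbon at substituted carbon path would lie below the other, both barriers taken in electronic energy above the separated molecules at ωB97M-V/def2-TZVP//B3LYP-D3(BJ)/def2-SVP in the gas phase, came out 5.2 kcal/mol too large.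

The next question concerns the two new bonds at each transition state, and here the bond orders are of Wiberg's kind, in the IAO basis, at B3LYP-D3(BJ)/def2-SVP. C6-C9 stands at 12% of its change in bond order at the transition state of the trifluoroacetyl-bearing carbon at substituted carbon path, and C7-C2 stands at 29% of its change in bond order. On the other pairing, C6-C2 stands at 25% of its change in bond order at the transition state of the trifluoroacetyl-bearing carbon at unsubstituted carbon path, and C7-C9 stands at 9% of its change in bond order. Do these saddle points stand near the reactants or near the products? The transition state is early in both paths.

Which path does the calculation put in front? Setting the two barriers side by side, the trifluoroacetyl-bearing carbon at unsubstituted carbon path is favoured over the trifluoroacetyl-bearing carbon at substituted carbon path, of the paths computed. In numbers, the barrier in electronic energy above the separated molecules at ωB97M-V/def2-TZVP//B3LYP-D3(BJ)/def2-SVP in the gas phase of the trifluoroacetyl-bearing carbon at unsubstituted carbon path lies 1.2 kcal/mol below that of the trifluoroacetyl-bearing carbon at substituted carbon path.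

What separates the two transition states? Within each path the two new bonds can be compared with one another. C7-C2 is further along than C6-C9 at the transition state of the trifluoroacetyl-bearing carbon at substituted carbon path. Turning to the rival, at the transition state of the trifluoroacetyl-bearing carbon at unsubstituted carbon path, C7-C9 is less advanced than C6-C2. Looking across the pair, the two paths are about the same in the mean share of their change in bond order that the two forming bonds have made and the synchronicity, all at the transition state.

How do the two products compare in energy? The reaction energy in electronic energy between the separate, relaxed molecules of the two sides at ωB97M-V/def2-TZVP//B3LYP-D3(BJ)/def2-SVP in the gas phase on the trifluoroacetyl-bearing carbon at substituted carbon path, -72.9 kcal/mol, is lower than that on the trifluoroacetyl-bearing carbon at unsubstituted carbon path, -71.7 kcal/mol.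

One question remains, on the barriers at the level used for the geometries. There, the barrier in electronic energy above the separated molecules at B3LYP-D3(BJ)/def2-SVP in the gas phase on the trifluoroacetyl-bearing carbon at substituted carbon path, -4.8 kcal/mol, is higher than that on the trifluoroacetyl-bearing carbon at unsubstituted carbon path, -6.1 kcal/mol.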